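The bonds to make and break can be read straight from the drawn reaction, `O=C1CC[N+:1](=[CH2:2])[N-:9]1.CCOC(=O)C[C:6]#[CH:7]>>CCOC(=O)C[C:6]1=[CH:7][N:9]2C(=O)CC[N:1]2[CH2:2]1`. C2-C6 forms and N9-C7 forms, and these are the two new bonds. C2-N1 drops to a single bond. C6-C7 is a triple bond in the alkyne and a double bond in the product. As drawn, from left to right, this step is a 1,3-dipolar cycloaddition of an azomethine imine to an alkyne.

Look at how the pieces meet. The ring partner carries a plus charge on N1 and a minus charge on N9, and C2 is the methylene end attached to N1. The alkyne has a bare terminal carbon, C7, and an inner carbon, C6, which carries the side chain with the ester group. C2 goes to that inner carbon and N9 goes to the terminal one. The product as drawn is two five-membered rings fused at the two nitrogens, with the ester side chain left hanging on C6.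

The saddle point and the minima on both sides were optimised at B3LYP-D3(BJ)/def2-SVP, and every other level here is a single point on those structures. A chemist planning this reaction wants a barrier from such a calculation. How high is it, and how much does that figure depend on the level chosen? Energies are given in electronic energy at B3LYP-D3(BJ)/def2-SVP in the gas phase and a barrier is counted from the separated molecules, unless something else is named.

Begin with the level whose basis set stands apart from all the others. From B3LYP-D3(BJ)/def2-SVP to B3LYP/6-31G(d)//B3LYP-D3(BJ)/def2-SVP the barrier, counted from the separated molecules, rises by 8.0 kcal/mol (this shift includes the effect of dropping the dispersion correction); both barriers are in electronic energy in the gas phase. Next comes a different functional on the basis set of the geometry's own level. From B3LYP-D3(BJ)/def2-SVP to ωB97X-D/def2-SVP//B3LYP-D3(BJ)/def2-SVP the barrier, counted from the separated molecules, rises by 2.3 kcal/mol; both barriers are in electronic energy in the gas phase. Two levels remain, and they share one basis set. From B3LYP-D3(BJ)/def2-SVP to M06-2X/def2-TZVP//B3LYP-D3(BJ)/def2-SVP the barrier, counted from the separated molecules, rises by 6.1 kcal/mol; both barriers are in electronic energy in the gas phase. The last of the four is this one. From B3LYP-D3(BJ)/def2-SVP to PBE0-D3(BJ)/def2-TZVP//B3LYP-D3(BJ)/def2-SVP the barrier, counted from the separated molecules, rises by 2.9 kcal/mol; both barriers are in electronic energy in the gas phase.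

Where, then, does each barrier stand? The starting figure is a barrier that comes to 2.6 kcal/mol above the separated molecules, in electronic energy at B3LYP-D3(BJ)/def2-SVP in the gas phase. Taking the levels in the same order, the list opens with a barrier that comes to 10.6 kcal/mol above the separated molecules, in electronic energy at B3LYP/6-31G(d)//B3LYP-D3(BJ)/def2-SVP in the gas phase. Then comes a barrier that comes to 4.9 kcal/mol above the separated molecules, in electronic energy at ωB97X-D/def2-SVP//B3LYP-D3(BJ)/def2-SVP in the gas phase. The third entry is a barrier that comes to 8.7 kcal/mol above the separated molecules, in electronic energy at M06-2X/def2-TZVP//B3LYP-D3(BJ)/def2-SVP in the gas phase. The list closes with a barrier that comes to 5.5 kcal/mol above the separated molecules, in electronic energy at PBE0-D3(BJ)/def2-TZVP//B3LYP-D3(BJ)/def2-SVP in the gas phase.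

What about the two ends of the step, the separate starting molecules and the bicyclic product? The geometry's own level has a reaction energy that comes to -63.1 kcal/mol between the separate, relaxed molecules of the two sides, in electronic energy at B3LYP-D3(BJ)/def2-SVP in the gas phase. In the same order of levels, the next entry is a reaction energy that comes to -55.5 kcal/mol between the separate, relaxed molecules of the two sides, in electronic energy at B3LYP/6-31G(d)//B3LYP-D3(BJ)/def2-SVP in the gas phase. Then comes a reaction energy that comes to -69.8 kcal/mol between the separate, relaxed molecules of the two sides, in electronic energy at ωB97X-D/def2-SVP//B3LYP-D3(BJ)/def2-SVP in the gas phase. After that stands a reaction energy that comes to -57.1 kcal/mol between the separate, relaxed molecules of the two sides, in electronic energy at M06-2X/def2-TZVP//B3LYP-D3(BJ)/def2-SVP in the gas phase. The final entry is a reaction energy that comes to -64.1 kcal/mol between the separate, relaxed molecules of the two sides, in electronic energy at PBE0-D3(BJ)/def2-TZVP//B3LYP-D3(BJ)/def2-SVP in the gas phase.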